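The bonds to make and break, each named by its atom labels, come straight from the drawn reaction: `C1CO[B:8]([CH2:1][CH:3]=[CH2:6])O1.FC(F)C[CH:4]=[O:9]>>FC(F)C[C@@H:4]([CH2:6][CH:3]=[CH2:1])[O:9][B:8]1OCCO1`. C6-C4 and B8-O9 are the two new bonds, and C1-B8 is the one that breaks. As drawn, from left to right, this step is an allylboration of an aldehyde.

On any drawing, what I look at is what is attached to the atoms that react. Start with the boron partner, `[CH2:6]=[CH:3][CH2:1][B:8]1OCCO1`. B8 stands in a five-membered ring with two oxygen atoms and two carbon atoms, and that ring is still there on the right-hand side. Outside the ring, B8 carries a chain of three carbons. C1 is the methylene end bonded to boron, C3 is the middle carbon with one hydrogen, and C6 is the free methylene end, double-bonded to C3. Apart from the chain and boron, these three carbons carry hydrogen alone.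

The other partner, `[O:9]=[CH:4]CC(F)F`, is an aldehyde. C4 is its carbonyl carbon, with O9 and one hydrogen on it. Next to C4 stands a methylene group, and that methylene carries a difluoromethyl group, which puts the carbon with the two fluorine atoms two bonds away from C4.

Now trace the atoms across the arrow. C6-C4 forms, joining the free end of the chain to the aldehyde carbon. B8-O9 forms, joining the aldehyde oxygen to boron. C1-B8 breaks, and the chain leaves boron at the end where it was attached. C6-C3 drops to a single bond, C3-C1 rises to a double bond, and O9-C4 drops to a single bond. All of these changes belong to the same step. At the saddle point the reacting atoms C4, C6, C3, C1, B8 and O9 form a ring of six atoms, in the shape of a boat.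

The product is `[CH2:1]=[CH:3][CH2:6][C@H:4](CC(F)F)[O:9][B:8]1OCCO1`. In it, C4 carries O9, one hydrogen, C6 and the methylene that bears the difluoromethyl group, and it is drawn with one configuration. C6 is bonded to C3, and C3 is double-bonded to the new methylene end C1. O9 links C4 to B8, and B8 keeps its five-membered ring.

Energies are electronic, at B3LYP-D3(BJ)/def2-SVP in the gas phase, counted from the complex of the two partners; how far a bond has come means the share made of its change in Wiberg bond order between the path's two ends. The barrier comes to 17.6 kcal/mol, the reaction energy to -33.2 kcal/mol. The saddle point has C6-C4 at 2.30 Å (bond order 0.29), B8-O9 at 1.54 Å (bond order 0.71) and C1-B8 at 1.76 Å (bond order 0.68). 40%: so far, on the mean, the three forming and breaking bonds have come at the saddle point; over 67 steps of the class, computed alike, the median is 38%, and the middle eight tenths run from 29% to 45%: this step lies inside that span. These steps split at their median reaction energy, -36.4 kcal/mol: the more downhill half has its saddle points at a median of 34%, the other half at 43%: in this class the bonds have come less far at the saddle points of the more downhill steps; this step is of the less downhill half. Three classes computed alike, in the order of their median reaction energies, each with that median and with the median of how far the bonds have come at its saddle points: this step's own class, 67 steps: -36.4 kcal/mol, 38%; 54 steps of the kind a ring closure of an alpha-diazoimine to a 1,2,3-triazole: -22.4 kcal/mol, 20%; 74 steps of the kind a loss of dinitrogen from a 2,5-disubstituted tetrazole to a nitrile imine: +20.4 kcal/mol, 68%. Within 9 points of the median of this step's class: there lie eight of ten or more of its steps, and so much a next step of the class has to allow for; less far the more downhill that next step is.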